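`O=[c:2]1[o:4][c:1](-c2ccc(-c3ccc(F)cc3)o2)[n:5][s:3]1`

The bonds at stake are C1-O4 and S3-C2, in `O=[c:2]1[o:4][c:1](-c2ccc(-c3ccc(F)cc3)o2)[n:5][s:3]1>>O=[C:2]=[O:4].Fc1ccc(-c2ccc([C:1]#[N+:5][S-:3])o2)cc1`.

The step drawn here, read from left to right, is a loss of carbon dioxide from a 1,3,4-oxathiazol-2-one to a nitrile sulfide.

What is the reactant built on? It is a single molecule with a five-membered ring of C1, N5, S3, C2 and O4. Around that ring, C1 is bonded to O4 and N5, S3 is bonded to N5 and C2, and O4 closes the ring by its bond to C2. C2 also carries a carbonyl oxygen outside the ring.

What sits at the reacting atoms? C1 is the only ring atom with a carbon substituent: a furan ring, attached through a carbon next to the furan oxygen. The other carbon next to that oxygen carries a benzene ring, with fluorine para to the link between the two rings. N5, S3 and O4 bear no substituent.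

Which bonds have to change? C1-O4 breaks. S3-C2 breaks as well. These two breaks open the ring at two places and cut it into two molecules. No new bond joins atoms that were apart in the reactant.

What is new in the two products? In one, C2-O4 rises to a double bond, and C2 bears only O4 and the carbonyl oxygen: this molecule is carbon dioxide. In the other, C1-N5 rises to a triple bond. C1 bears N5 and the furan ring, N5 carries a formal positive charge, and S3 stands at the end of the chain on N5 with a formal negative charge.

Geometries from B3LYP-D3(BJ)/def2-SVP; on them electronic energies in the gas phase, barriers from the reactant at its lowest located minimum. The barrier of this step: 35.3 kcal/mol at B3LYP/def2-SVP; 35.0 kcal/mol at B3LYP-D3(BJ)/def2-SVP; the move, -0.3 kcal/mol. Among the 170 steps of its class computed alike the median move is -0.2 kcal/mol; between -0.4 kcal/mol and -0.1 kcal/mol lie eight of ten: this step lies inside that span. Between B3LYP/def2-SVP and B3LYP-D3(BJ)/def2-SVP the class's median move is small, -0.2 kcal/mol: on a next step of this class computed alike it is the allowance that counts: 0.2 kcal/mol around the barrier at B3LYP/def2-SVP with the median added, as in eight of ten or more of these steps. This step's own sum, 35.1 kcal/mol, misses its barrier at B3LYP-D3(BJ)/def2-SVP by 0.1 kcal/mol: within the allowance; taken as it is, the barrier at B3LYP/def2-SVP misses that at B3LYP-D3(BJ)/def2-SVP by 0.3 kcal/mol; this step is one of the 170 steps counted. On the same geometries the more reliable ωB97M-V/def2-TZVP gives this step a barrier of 42.9 kcal/mol.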